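Question: in `N#CC[N:1]=[N+:9]=[N-:3].CO[C:7](C)=[CH2:2]>>CO[C@:7]1(C)[N:1](CC#N)[N:9]=[N:3][CH2:2]1`, which bonds have to be made, which bonds change, between which labelled atoms, and what does each reacting atom carry? The step drawn here, read from left to right, is a 1,3-dipolar cycloaddition of an azide to an alkene.

Answer: two new bonds have to be made, N1-C7 and N3-C2. The drawn double bond N1-N9 drops to a single bond, and the drawn double bond C7-C2 drops to a single bond. No atom leaves either molecule.

The azide `N#CC[N:1]=[N+:9]=[N-:3]` is a chain of three nitrogen atoms, with N9 between N1 and N3. As drawn, N9 is double-bonded to each neighbour and carries a formal positive charge, while N3 carries a formal negative charge. N3 is a terminal atom, bonded to N9 alone. N1 also carries a cyanomethyl group, a methylene unit joined to a cyano group, and neither part of that group has a bond among those that change.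

The alkene `[CH2:2]=[C:7](C)OC` has two different ends. C2 is a methylene end with two hydrogens. C7 carries a methyl group and, through oxygen, a methoxy group. Its bonds to these two groups stay as drawn. In the pairing drawn, N1 meets the substituted end, C7, and N3 meets the methylene end, C2.

What is new in the product `CO[C@@:7]1(C)[CH2:2][N:3]=[N:9][N:1]1CC#N` is a five-membered ring of N1, N9, N3, C2 and C7, with no formal charges. N1 now bears three single bonds, to N9, C7 and the cyanomethyl group. N9 and N3 are joined by a drawn double bond, and C2 is a ring methylene. C7 now bears four different groups and is drawn with one configuration.

In this class two molecules meet at the saddle point; level, geometries and harmonic frequencies: B3LYP-D3(BJ)/def2-SVP, gas phase; both barriers count from the separated molecules.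

Vibrations keep half a quantum each even at absolute zero: the zero-point energy; its change on the way to the saddle point goes into the barrier.

A correction of +0.9 kcal/mol leads from 10.7 kcal/mol in electronic energy to 11.6 kcal/mol with zero-point energy.

470 reactions of the class are counted: their median correction is +1.1 kcal/mol, and four of five run from +0.9 kcal/mol to +1.4 kcal/mol.

What to try on a further reaction of the class: add 1.1 kcal/mol, allow a margin of 0.3 kcal/mol; at least four cases in five stayed inside that.

Here: 10.7 kcal/mol plus 1.1 kcal/mol makes 11.8 kcal/mol, against 11.6 kcal/mol computed: 0.2 kcal/mol apart, inside the margin.

How often such an estimate holds was counted on some computed cases of the class; for further cases it may hold less often.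

B3LYP-D3(BJ)/def2-SVP puts this step's electronic barrier too low: on the same geometries ωB97M-V/def2-TZVP gives 18.1 kcal/mol.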